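How far along its path does the saddle point of this step lie, and does this step go with its class?

Take the ring of atoms in which the bonds change, and take it straight from the drawing: `C[C@@H:8]1[CH:5]=[CH:9][CH2:2][O:1][S@:4]1=O>>C/[CH:8]=[CH:5]/[CH:9]=[CH2:2].O=[S:4]=[O:1]`. Walk round that ring in the reactant `C[C@@H:8]1[CH:5]=[CH:9][CH2:2][O:1][S@:4]1=O`, which has six ring atoms as drawn. From C8 the ring runs to S4, from S4 to the ring oxygen O1, from O1 to the methylene carbon C2, from C2 to C9, from C9 across a carbon-carbon double bond to C5, and from C5 back to C8.

The step drawn here, read from left to right, is a retro-hetero-Diels-Alder loss of sulfur dioxide from a sultine to a diene.

What sits on those atoms? C8 bears a methyl group and one hydrogen, and it is drawn as a stereocentre. S4 bears a second oxygen outside the ring, joined by a double bond, and it is drawn as a stereocentre as well. C5 and C9 each bear one hydrogen. C2 bears two hydrogens. Of the ring carbons, C8 alone bears a carbon group.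

Now read the change from left to right. Two bonds must break. C8-S4 breaks, and that cuts the carbon-sulfur link at the methyl-bearing end of the ring. C2-O1 breaks, and that cuts the carbon-oxygen link at the methylene end. Both breaks belong to the same step, and the ring falls into two molecules.

The sulfur leaves with both its oxygens as sulfur dioxide, `O=[S:4]=[O:1]`. In that molecule O1-S4 rises to a double bond, beside the sulfur-oxygen double bond that S4 carried from the start. The four ring carbons stay in one chain and give the diene `[CH2:2]=[CH:9]/[CH:5]=[CH:8]/C`. Along that chain C8-C5 rises to a double bond, C9-C2 rises to a double bond, and C5-C9 drops to a single bond. The methyl group stays on C8, now one end of the diene, and C2 is the methylene carbon at the other end.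

At the saddle point the reacting atoms C8, C5, C9, C2, O1 and S4 form a ring of six atoms, and the shape of that transition state is exo.

At B3LYP-D3(BJ)/def2-SVP in the gas phase: electronic energies, counted from the minimum at the reactant end of the path; a bond's progress is the share made of its change in Wiberg bond order between the path's two ends. The step has a barrier of 20.7 kcal/mol and a reaction energy of +8.5 kcal/mol. The saddle point has C8-S4 at 2.35 Å (bond order 0.38) and C2-O1 at 1.92 Å (bond order 0.44). 56%: so far, on the mean, the two breaking bonds have come at the saddle point; over 276 steps of the class, computed alike, the median is 55%, and the middle eight tenths run from 53% to 57%: this step lies at the upper edge of that span, within a point of its end. Up to a reaction energy of +7.3 kcal/mol, their median, these steps make up the less uphill half, with saddle points at a median of 54%; the other half at 56%: in this class the bonds have come less far at the saddle points of the less uphill steps; this step is of the more uphill half. Three classes, computed alike and ordered by their median reaction energies, each with that median and, behind it, the median of how far the bonds have come at its saddle points: 695 steps of the kind a 1,3-dipolar cycloaddition of a sulfine (a thiocarbonyl oxide) to an alkyne: -56.6 kcal/mol, 30%; 2,211 steps of the kind a Claisen-type [3,3]-sigmatropic rearrangement of an allyl vinyl or allyl aryl ether, sulfide or amine: -16.3 kcal/mol, 44%; this step's own class, 276 steps: +7.3 kcal/mol, 55%. Within 2 points of the median of this step's class: there lie eight of ten or more of its steps, and so much a next step of the class has to allow for; less far the less uphill that next step is. At the more reliable ωB97M-V/def2-TZVP the median reaction energy for the 1,3-dipolar cycloaddition of a sulfine to an alkyne would be about -49 kcal/mol in place of -56.6 kcal/mol.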